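`C[C@]1(C(F)(F)F)C[C@@H:1]2[CH:7]=[N:9][C@@:8]1(C)[N:6]=[N:5]2>>C[C@]1(C(F)(F)F)C[CH:1]=[CH:7][N:9]=[C:8]1C.[N:5]#[N:6]`

`CC1(C)C[C@H:1]2[CH:7]=[N:9][C@:8]1(C)[N:6]=[N:5]2>>CC1(C)C[CH:1]=[CH:7][N:9]=[C:8]1C.[N:5]#[N:6]`

One class holds both reactions shown: taken from left to right as drawn, either one is a retro-Diels-Alder loss of dinitrogen from the bridged adduct of an azine and an alkene or allene.

The two reactions differ at a single carbon: in the trifluoromethyl member an unlabelled ring carbon bears a trifluoromethyl group and a methyl group, and in the methyl member the same carbon bears two methyl groups. The left-hand side of each reaction is one bridged bicyclic molecule. Its bridgeheads are C1, which carries a hydrogen, and C8, which carries a methyl group. Three two-atom bridges link them: N5 and N6; C7 and N9; and a methylene group with the substituted carbon, the methylene bonded to C1 and the substituted carbon to C8. The right-hand side is two molecules: dinitrogen and a six-membered ring that holds one nitrogen atom. In both members two bonds are gone: C8-N6 breaks and N5-C1 breaks. N6-N5, a double bond on the left, is the triple bond of dinitrogen on the right. C1-C7 rises to a double bond, C8-N9 rises to a double bond, and C7-N9 drops to a single bond. The changed group sits on the same carbon on both sides. That carbon is bonded directly to C8, so the group stands next to an atom whose bonds change, and the methylene group separates that carbon from C1.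

The reaction energies compared come from the single level B3LYP-D3(BJ)/def2-SVP, for the gas phase; right-hand side less left-hand side, taken between the separate, relaxed molecules of the two sides: that is either member's reaction energy; the four numbers rest on the structures optimised at B3LYP-D3(BJ)/def2-SVP, on which the harmonic frequencies are computed at the same level; a difference of 1.0 kcal/mol or less is too close to call; above that, the lower reaction energy is the more negative or less positive one; the conditions behind a free energy are an ideal gas at 1 atm for each molecule, and 298.15 K; two product molecules have more free motion than the one reactant had, and only the free energy counts that gain of entropy.

The trifluoromethyl member's reaction energy in electronic energy amounts to -34.5 kcal/mol, the methyl member's to -31.9 kcal/mol: the trifluoromethyl member is lower in reaction energy by 2.6 kcal/mol.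

In free energy the trifluoromethyl member shows a reaction energy of -49.6 kcal/mol, the methyl member one of -47.1 kcal/mol; the trifluoromethyl member's reaction energy is the lower of the two, by 2.5 kcal/mol.

The difference, the methyl member's reaction energy less the trifluoromethyl member's, is itself a reaction energy: that of a formal exchange, the methyl member's reaction run forwards and the trifluoromethyl member's run backwards.

The step from electronic energy to free energy changes the reaction energy of the trifluoromethyl member by -15.1 kcal/mol and that of the methyl member by -15.2 kcal/mol; that takes the difference from +2.6 kcal/mol to +2.5 kcal/mol: a change of 0.1 kcal/mol.

For 416 counted pairs from 385 reactions of the class, the median shift of a reaction energy is 15.3 kcal/mol in size, the median change of a difference 0.2 kcal/mol; eight in ten differences change by 0.4 kcal/mol or less; of 191 pairs with a lower member in electronic energy, that member is still the lower in free energy in 174, the other one in none, and the call is too close in 17; the pairs counted for the class include this pair.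

In the case of one more pair from this class, take the difference in free energy to be its value in electronic energy: within 0.4 kcal/mol of that value eight times out of ten; the ranking is kept in 174 of 191 ranked pairs; for a single reaction energy the median shift is 15.3 kcal/mol: at least twice a difference's 0.2 kcal/mol; the accuracy of the harmonic treatment is not what these counts test.

This pair's own difference changes by 0.1 kcal/mol between the two settings, within the rule's 0.4 kcal/mol; and the trifluoromethyl member keeps the lower reaction energy from electronic energy to free energy.

How often such an estimate holds was counted on some computed cases of the class; for further cases it may hold less often.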